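`N#CC[CH:1]=[CH2:10].Fc1c(F)c(F)c([C:6](=[O:2])[O:4][OH:8])c(F)c1F>>N#CC[C@@H:1]1[CH2:10][O:8]1.Fc1c(F)c(F)c([C:6]([OH:2])=[O:4])c(F)c1F`

`N#CC[CH:1]=[CH2:10].C1CCC([C:6](=[O:2])[O:4][OH:8])C1>>N#CC[C@@H:1]1[CH2:10][O:8]1.C1CCC([C:6]([OH:2])=[O:4])C1`

One class holds both reactions shown: taken from left to right as drawn, either one is an epoxidation of an alkene by a peracid (the Prilezhaev reaction).

Both reactions start from the same alkene and end in the same epoxide, which carries a cyanomethyl group on its three-membered ring. The left-hand side of each reaction pairs that alkene with a peracid, and the right-hand side pairs the epoxide with the carboxylic acid bearing the same group as the peracid. In both members the right-hand side has three bonds that the left-hand side lacks: C10-O8 and C1-O8, which close the epoxide ring, and H8-O2, in the acid. Two bonds are gone: O8-H8 and O8-O4. C10-C1 drops to a single bond, C6-O2 drops to a single bond, and O4-C6 rises to a double bond.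

The one group that is changed is the one on C6. The pentafluorophenyl member has there a six-membered carbon ring bearing five fluorine atoms, and the cyclopentyl member a saturated five-membered carbon ring. On the left-hand side the group is bonded directly to C6, an atom whose bonds change, with O2 and O4 as its neighbours on that carbon; O8 lies beyond O4, and C1 and C10 stand in the other molecule. On the right-hand side the group is again bonded directly to C6, in the acid, and C1, C10 and O8 stand in a separate molecule, the epoxide.

Reactants and products keep the structures optimised at B3LYP-D3(BJ)/def2-SVP, at whichever level their energy is computed; the reaction energies compared are electronic ones, for the gas phase; two reaction energies within 1.0 kcal/mol of each other are too close to call; otherwise the more negative one is named as the lower; a reaction energy is, for both members, the difference between the separate, relaxed molecules of the two sides, left-hand side subtracted from right-hand side.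

At B3LYP-D3(BJ)/def2-SVP, -49.1 kcal/mol is computed as the reaction energy of the pentafluorophenyl member, -47.1 kcal/mol as that of the cyclopentyl member; the difference comes to 2.0 kcal/mol, and the lower value belongs to the pentafluorophenyl member.

For the reaction energy at ωB97M-V/def2-TZVP the calculation returns -50.5 kcal/mol for the pentafluorophenyl member and -48.5 kcal/mol for the cyclopentyl member: a difference of 2.0 kcal/mol, and the pentafluorophenyl member lies lower.

The difference, the cyclopentyl member's reaction energy less the pentafluorophenyl member's, is itself a reaction energy: that of a formal exchange, the cyclopentyl member's reaction run forwards and the pentafluorophenyl member's run backwards.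

The step from B3LYP-D3(BJ)/def2-SVP to ωB97M-V/def2-TZVP changes the reaction energy of the pentafluorophenyl member by -1.4 kcal/mol and that of the cyclopentyl member by -1.4 kcal/mol: the difference stays at +2.0 kcal/mol, the same to the tenth.

In this class, where 756 pairs of 492 reactions are counted, the median sizes are 1.8 kcal/mol for the shift of a reaction energy and 0.2 kcal/mol for the change of a difference; in eight pairs out of ten the change stays at 0.5 kcal/mol or less; 418 pairs can be ranked at B3LYP-D3(BJ)/def2-SVP, and at ωB97M-V/def2-TZVP the ranking is unchanged in 390, reversed in none and lost, as too close, in 28; the pairs counted for the class include this pair.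

For one more pair from the class, the difference at ωB97M-V/def2-TZVP can be put equal to the one at B3LYP-D3(BJ)/def2-SVP, a rule that is off by 0.5 kcal/mol or less eight times out of ten; in 390 of the 418 ranked pairs the lower member stays the same; for a single reaction energy the median shift is 1.8 kcal/mol: at least twice a difference's 0.2 kcal/mol; the accuracy of either level is not what these counts test.

In this pair the difference is the same to the tenth at both settings, within the rule's 0.5 kcal/mol; at B3LYP-D3(BJ)/def2-SVP as at ωB97M-V/def2-TZVP, the lower reaction energy belongs to the pentafluorophenyl member.

How often such an estimate holds was counted on some computed cases of the class; for further cases it may hold less often.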